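A: `[H]/N=[C:11]1\[O:9][CH2:12][CH2:3]1` and `C1[CH2:6][CH:13]1[O:14][CH:5]=[O:4]` are the starting structures of the first reaction and the second reaction, one molecule each.
B: Describe the ring around O9, atom by atom.
A: It is a four-membered ring. O9 is bonded to C11 on one side and to the methylene carbon C12 on the other. C12 is bonded to the methylene carbon C3, and C3 is bonded to C11 again. C11 also carries an imine group outside the ring, a carbon-nitrogen double bond whose nitrogen bears one hydrogen.
B: Now the group on C13 in the other molecule.
A: The ring there is a three-membered carbon ring, a cyclopropane. C13 is one of its carbons and bears the ester oxygen O14 of a formate group. O14 is bonded to C5, and C5 carries one hydrogen and the carbonyl oxygen O4. The ring neighbour C6 bears H6 and one further hydrogen, and the third ring carbon is an unlabelled methylene.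
B: Show the whole change of the ring that holds O9.
A: The full change is `[H]/N=[C:11]1\[O:9][CH2:12][CH2:3]1>>[O:9]=[CH2:12].N=[C:11]=[CH2:3]`. C3-C12 breaks and C11-O9 breaks, two opposite sides of the ring. C11-C3 rises to a double bond, and C12-O9 rises to a double bond. The ring is gone at the end. The products are formaldehyde, `[O:9]=[CH2:12]`, and a ketenimine, `N=[C:11]=[CH2:3]`, in which C11 holds two double bonds, one to C3 and one to the nitrogen. The nitrogen keeps its hydrogen, and the four hydrogens on C3 and C12 remain where they were. At the saddle point the reacting atoms C3, C12, O9 and C11 form a ring of four.
B: The same for H6 and the formate group, please.
A: Here the full change is `C1[CH2:6][CH:13]1[O:14][CH:5]=[O:4]>>C1[CH:6]=[CH:13]1.[OH:4][CH:5]=[O:14]`. O4-H6 forms, C6-H6 breaks and O14-C13 breaks. C13-C6 rises to a double bond, C5-O14 rises to a double bond, and O4-C5 drops to a single bond. The products are cyclopropene, `C1[CH:6]=[CH:13]1`, and formic acid, `[OH:4][CH:5]=[O:14]`. The oxygen that was the carbonyl oxygen, O4, carries H6 at the end, and the former ester oxygen O14 is the new carbonyl oxygen. At the saddle point the reacting atoms H6, C6, C13, O14, C5 and O4 form a ring of six.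
B: Set the two oxygen-bearing groups side by side.
A: Both molecules are small ring compounds with an oxygen bonded to a ring carbon, and in both reactions that carbon-oxygen bond is cut. Both end with a new carbon-carbon double bond in one fragment and a new carbonyl group in the other. They part elsewhere. In the first reaction the ring itself opens and a carbon-carbon bond is cut along with it. In the second reaction the carbon ring remains closed, no carbon-carbon bond is cut, and an atom passes from one fragment to the other. The first molecule holds a nitrogen and one oxygen, the second two oxygens and no nitrogen. The first molecule has five bonds to hydrogen, four on carbon and one on nitrogen; the second has six, all on carbon.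
B: What do the hydrogen atoms do in each?
A: On the hydrogen atoms and the count of molecules, one or more of the bonds that form or break in the second reaction end at a hydrogen atom, in the first reaction none does; both start from one molecule and end as more than one.
A: The level is ωB97M-V/def2-TZVP on geometries from B3LYP-D3(BJ)/def2-SVP in the gas phase throughout; each barrier is counted from the minimum at the reactant end of the path. A frequency calculation at B3LYP-D3(BJ)/def2-SVP gives the zero-point and thermal terms; the temperature is 298.15 K. For the first reaction, in kcal/mol: 66.0 in electronic energy, 61.0 with zero-point energy, 61.9 as an enthalpy, 60.2 as a free energy (harmonic, 1 atm), 60.2 as a free energy (low modes after Grimme, 1 M). For the second reaction, in kcal/mol: 61.4 in electronic energy, 56.3 with zero-point energy, 56.5 as an enthalpy, 56.0 as a free energy (harmonic, 1 atm), 56.0 as a free energy (low modes after Grimme, 1 M). Moving the standard state from 1 atm to 1 M leaves both free-energy barriers as they are: in each reaction one species goes in and one saddle point comes out. The low modes' treatment after Grimme moves the first reaction's barrier by 0.0 and the second's by 0.0 kcal/mol in the last step, apart from the standard state.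
B: Go back to the hydrogens on C6.
A: For the ring cleavage and the hydrogen transfer, adding zero-point energy moves the first reaction's barrier by -5.0 and the second's by -5.1 kcal/mol: about the same step in both.
B: Count the bonds to hydrogen off both drawings: above 2,500 cm-1 the first reaction has five modes in the reactant and five at the saddle point, the second six and five; in both the first count equals the number of bonds to hydrogen atoms.
A: With C6-H6 among the breaking bonds, the modes above 2,500 cm-1 move the first reaction's barrier by -0.2 and the second's by -4.8 kcal/mol: the second reaction's part is the lower by 4.6 kcal/mol; all other modes together move the first's by -4.8 and the second's by -0.3 kcal/mol.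
A: Set beside other pairs, this pair's two zero-point steps are about the same; in 78 of 100 pairs of this kind the zero-point step is the lower where a hydrogen is among the atoms whose bonds form or break.
B: Place the cleavage of the imine-bearing ring among its own kind.
A: Next to its relatives, the first reaction's zero-point step, -5.0 kcal/mol, lies below the first tenth of the 2,894 reactions from one molecule with no hydrogen among the atoms whose bonds form or break, whose changing bonds close a ring of four: median -1.9, first and last tenth -3.3 and -0.8 kcal/mol.
A: For the move of H6 from C6 to O4, among the 345 reactions from one molecule, where a hydrogen goes from carbon to oxygen, the zero-point step has a median of -4.1 and its first and last tenth at -5.2 and -2.9 kcal/mol: the second reaction's, -5.1 kcal/mol, lies between these two tenths.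
B: End with the imine-bearing ring against the formate group.
A: Ring cleavage set against formate elimination, counted as the first reaction's barrier less the second's, the gap is +4.6 kcal/mol in electronic energy and +4.2 kcal/mol in free energy (low modes after Grimme, 1 M): it has moved by no more than 1.0 kcal/mol.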